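Notes to self on the cyano shift in `C[C@H](C#N)C=O`. What the forecaster could see: the two drawn structures, the list of bonds that change, the level and the medium. What it could not see: any energy, any length, any bond order from the calculation. Whatever it said had to come out of the drawing alone.

The drawing first, with labels: `C[C@H:6]([C:4]#[N:5])[CH:1]=[O:7]>>C/[CH:6]=[CH:1]\[O:7][N+:5]#[C-:4]`. In the reactant C6 carries a methyl group, the cyano group through C4, and the aldehyde carbon C1, which is doubly bonded to O7. In the product `[C-:4]#[N+:5][O:7]/[CH:1]=[CH:6]\C` the cyano group has left C6 and hangs on O7 through its nitrogen end N5, with C4 now terminal and formally negative and N5 formally positive. So C6-C4 breaks and O7-N5 forms. C6-C1 rises to a double bond, and C1-O7 drops to a single bond. The reacting atoms C6, C1, O7, N5 and C4 close a ring of five atoms at the transition state.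

Now the forecast. The forecaster pictured the cyano group bridging between C6 and O7 beside an enolate-like fragment. It reasoned that the group would have to turn end over end to offer its nitrogen end to O7. The forecaster judged the product to lie well above the reactant in energy, and it expected this to push the transition state toward the product side. On the geometry, it expected C6-C4 to be clearly stretched and O7-N5 to be already on the way to bonding distance. On the height, the forecaster argued that charge separation would get no support from a solvent, and it expected a high barrier for that reason.

Next, the saddle point itself, geometry before energy. The calculation gives O7-N5 at 1.45 Å and C6-C4 at 2.09 Å at the transition state. For reference, the breaking bond starts as C6-C4 at 1.46 Å at the reactant end of the path, and the new bond ends as O7-N5 at 1.31 Å at the product end of the path. On the shape of the route, the path has a single stage.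

For the electronic side I need a convention: bond orders are Wiberg bond orders in the IAO basis and charges are IAO charges, at B3LYP-D3(BJ)/def2-SVP. The calculation gives O7-N5 with a bond order of 0.90 at the transition state and C6-C4 with a bond order of 0.45. Turned into progress, O7-N5 stands at 86% of its change in bond order, and C6-C4 stands at 58% of its change in bond order. Put side by side, at the transition state, C6-C4 is less advanced than O7-N5. As an average, the two forming and breaking bonds have made 72% of their change in bond order on average at the transition state. The framework bonds come out as C6-C1 with a bond order of 1.45 and C1-O7 with a bond order of 1.27, and the migrating group itself shows C4-N5 with a bond order of 2.14.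

Charges, to see what the ion-pair idea looks like in numbers. On the carbon end of the cyano group the calculation finds a charge of 0.13 e on C4 at the reactant end of the path and then a charge of -0.11 e on C4 at the transition state. On the oxygen it finds a charge of -0.34 e on O7 at the reactant end of the path and then a charge of -0.16 e on O7 at the transition state.

Now the energies, and the convention for them: the level is M06-2X/def2-TZVP//B3LYP-D3(BJ)/def2-SVP in the gas phase and the energies are given in electronic energy, unless something else is named; a barrier is counted from the minimum at the reactant end of the path. How high is the saddle point? By the calculation, the same saddle point gives a barrier in electronic energy above the minimum at the reactant end of the path in the gas phase of 117.8 kcal/mol at B3LYP-D3(BJ)/def2-SVP, 117.9 kcal/mol at ωB97M-V/def2-TZVP and 119.7 kcal/mol at M06-2X/def2-TZVP. Across the whole step the calculation gives a reaction energy of 80.1 kcal/mol in electronic energy between the minima at the two ends of the path at M06-2X/def2-TZVP//B3LYP-D3(BJ)/def2-SVP in the gas phase.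

Verdicts, item by item. On the position of the transition state: the blind forecast that the transition state would be late holds: this is a late transition state. On the breaking bond: the blind forecast of 2.15 Å for C6-C4 at the transition state came out 0.06 Å too long, which counts as a hit. On the forming bond: the forecast of 1.85 Å for O7-N5 came out 0.40 Å too long. On the height: the blind forecast of 52.0 kcal/mol for the barrier in electronic energy above the minimum at the reactant end of the path at M06-2X/def2-TZVP//B3LYP-D3(BJ)/def2-SVP in the gas phase came out 67.7 kcal/mol too low.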